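`COC[N:2]=[N+:6]=[N-:8].CC(C)N(C)[C:3]#[N:5]`

What does exchanging the methoxymethyl group on N2 of the azide for a methyl group do to the barrier and the transition state of its ring closure with the nitrile partner?

Both reactions keep the partner `CC(C)N(C)C#N`, the azide chain N2, N6, N8 and the bonds that must form. The methoxymethyl member is drawn as `COC[N:2]=[N+:6]=[N-:8].CC(C)N(C)[C:3]#[N:5]>>COC[n:2]1[n:6][n:8][n:5][c:3]1N(C)C(C)C`. N2-C3 forms at one end of the azide chain, N8-N5 forms at the other end, and the two new bonds close a ring of five atoms. The group on N2 is methoxymethyl in `COC[N:2]=[N+:6]=[N-:8]` and methyl in `C[N:2]=[N+:6]=[N-:8]`. Nothing else differs between the two reactions. N2 gains a bond in this step. The change therefore stands directly on a reacting atom.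

Three questions are open. How high is each barrier? How far has each new bond come at each transition state? Where does each step end?

For the energies, unless the sentence names something else, read every energy as electronic energy at ωB97M-V/def2-TZVP on geometries from B3LYP-D3(BJ)/def2-SVP in the gas phase and every barrier as measured from the separated molecules. In the calculation, from the methoxymethyl member to the methyl member the barrier in electronic energy above the separated molecules at ωB97M-V/def2-TZVP//B3LYP-D3(BJ)/def2-SVP in the gas phase goes up by 1.2 kcal/mol, from 24.4 kcal/mol to 25.6 kcal/mol.

Now the transition states, with N2-C3 as the bond at the changed atom and then N8-N5 at the opposite end of the chain. Here the bond orders are of Wiberg's kind, in the IAO basis, at B3LYP-D3(BJ)/def2-SVP. In both members the computed orders of N2-N6, N6-N8 and C3-N5 go down from one end of the path to the other. Set side by side at the saddle point, the two members are about the same in the mean share of their change in bond order that the two forming bonds have made, the share of its change in bond order that N2-C3 has made, the share of its change in bond order that N8-N5 has made and the synchronicity, all at the transition state. As for the position on the path, the transition state is early in both members.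

Each step ends in a ring of five atoms, with the group on N2 and the amino nitrogen on C3, as `COCn1nnnc1N(C)C(C)C` and `CC(C)N(C)c1nnnn1C`. For these two products, the reaction energy in electronic energy between the separate, relaxed molecules of the two sides at ωB97M-V/def2-TZVP//B3LYP-D3(BJ)/def2-SVP in the gas phase for the methoxymethyl member, -35.0 kcal/mol, and that for the methyl member, -35.7 kcal/mol, are about the same.

The geometry calculations carry a second pair of barriers: the barrier in electronic energy above the separated molecules at B3LYP-D3(BJ)/def2-SVP in the gas phase for the methyl member, 20.8 kcal/mol, is higher than that for the methoxymethyl member, 19.5 kcal/mol.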